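What does this step cost, and what does its transition state look like?

Let us begin with what the forecaster could see, and what it could not. It had the structures in front of it and the bonds that change, and it had no number from the calculation, neither an energy nor a length. Here is the step it had to go on: `CC[C@@H:3]([CH2:9]C=O)[N+:7](C)(C)[O-:5]>>CC/[CH:3]=[CH:9]/C=O.C[N:7](C)[OH:5]`. As drawn, from left to right, this step is a Cope elimination.

Read the left side with me, atom by atom. C3 carries an ethyl group and the nitrogen N7. N7 carries a formal positive charge, two methyl groups and the oxygen O5, and O5 carries the formal negative charge. The carbon next to C3 is C9, which bears H9 and the aldehyde group. Now the right side. One molecule there has a double bond between C3 and C9, with the aldehyde group still on C9. The second molecule holds N7, its two methyl groups and O5, with the former H9 now on O5. So H9-O5 forms, H9-C9 breaks, C3-N7 breaks and C9-C3 rises to a double bond. The transition state on this path is s-cis: the non-reacting carbonyl group on C9 has its oxygen on the same side of its bond to C9 as the forming double bond C9-C3.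

The forecaster reasoned that O5 would reach back to take H9 from C9, and that C3-N7 would lengthen in the same motion. It reasoned that no charge-separated intermediate would form along the way. The forecaster judged O5 a fairly weak base. The forecaster argued that the aldehyde group on C9 would spread out the negative character developing at that carbon. That effect should lower the barrier relative to a case without the aldehyde group. The forecaster concluded with a figure for the free-energy barrier, and it expected the hydrogen to stand roughly midway between C9 and O5. H9-C9 should be clearly stretched, and H9-O5 should still be longer than its final value. C3-N7 should be substantially broken but not completely so. The forecaster concluded that the transition state would be central on the path.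

Now to the calculation. Unless something else is named, barriers are counted from the minimum at the reactant end of the path and given in free energy (low modes after Grimme, 1 M), in the gas phase, at ωB97M-V/def2-TZVP//B3LYP-D3(BJ)/def2-SVP. Take the climb itself. Keeping the structures of the saddle point and of the minima on both sides as B3LYP-D3(BJ)/def2-SVP gave them, the barrier in free energy (low modes after Grimme, 1 M) above the minimum at the reactant end of the path in the gas phase is 3.2 kcal/mol at B3LYP-D3(BJ)/def2-SVP, 8.1 kcal/mol at M06-2X/6-311+G(d,p), 2.3 kcal/mol at PBE0-D3(BJ)/def2-SVP, 4.3 kcal/mol at ωB97X-D/def2-SVP and 8.3 kcal/mol at ωB97M-V/def2-TZVP. The blind forecast of 25.0 kcal/mol for the barrier in free energy (low modes after Grimme, 1 M) above the minimum at the reactant end of the path at ωB97M-V/def2-TZVP//B3LYP-D3(BJ)/def2-SVP in the gas phase came out 16.7 kcal/mol too high. Between the two ends of the step stands a reaction energy of -4.6 kcal/mol between the minima at the two ends of the path, in free energy (low modes after Grimme, 1 M) at ωB97M-V/def2-TZVP//B3LYP-D3(BJ)/def2-SVP in the gas phase.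

Turn now from energies to the atoms in motion. The top of the climb has a single imaginary frequency of 1167i cm-1. H9-O5 makes up 50% of the stretching of the three forming and breaking bonds in the imaginary mode, H9-C9 makes up 49% of the stretching of the three forming and breaking bonds in the imaginary mode and C3-N7 makes up 0% of the stretching of the three forming and breaking bonds in the imaginary mode.

Follow H9 away from its old partner. The path opens with H9-C9 measuring 1.11 Å at the reactant end of the path, and next comes H9-C9 measuring 1.38 Å at the transition state. The forecast of 1.33 Å for H9-C9 came out 0.05 Å too short, which counts as a hit. Now its new partner. The finished bond comes with H9-O5 measuring 0.97 Å at the product end of the path, set beside H9-O5 measuring 1.24 Å at the transition state. The forecast of 1.28 Å for H9-O5 came out 0.04 Å too long, which counts as a hit. On the bond to nitrogen, the calculation has C3-N7 measuring 1.56 Å at the reactant end of the path and then C3-N7 measuring 1.70 Å at the transition state.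

Lengths are one measure, and electrons are another. Charges are IAO charges and bond orders are Wiberg bond orders in the IAO basis, at B3LYP-D3(BJ)/def2-SVP. O5 begins with a charge of -0.70 e on O5 at the reactant end of the path and then has a charge of -0.53 e on O5 at the transition state. H9 begins with a charge of 0.19 e on H9 at the reactant end of the path and then has a charge of 0.26 e on H9 at the transition state. The three bonds in play carry a bond order of 0.43 for H9-O5, a bond order of 0.44 for H9-C9 and a bond order of 0.73 for C3-N7. The carbon pair that ends as a double bond has a bond order of 1.09 for C9-C3.

How far has each bond come? H9-O5 has made 49% of its change in bond order, H9-C9 has made 51% of its change in bond order and C3-N7 has made 17% of its change in bond order. So C3-N7 is less broken at the transition state than the forecaster expected. The bond order of H9-C9 at the transition state, 0.44, is smaller than that of C3-N7, 0.73. At the transition state, H9-C9 and H9-O5 are about equally far along, and at the transition state, H9-C9 is further along than C3-N7. On average the three forming and breaking bonds stand at 39% of their change in bond order at the transition state, alongside a synchronicity of 0.72 at the transition state. The blind forecast that the transition state would be central does not hold: this is an early transition state.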